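`C[CH:8]=[C:7]=O.FC[CH:4]=[O:6]`

Two bonds have to form, C8-C4 and C7-O6. Nothing breaks outright. C8-C7 drops to a single bond, and C4-O6 drops to a single bond. I write down the partners. `C[CH:8]=[C:7]=O` brings C8 and C7, and `FC[CH:4]=[O:6]` brings C4 and O6. The methyl group is on C8, the fluoromethyl group on C4. Joining the four labelled atoms gives `C[C@@H:8]1[C:7](=O)[O:6][C@H:4]1CF`. In that product C8, C7, O6 and C4 make a ring of four atoms, and C7 carries its other oxygen as a carbonyl group.

The saddle point and the minima on both sides were optimised at B3LYP-D3(BJ)/def2-SVP. Every other level I look at is a single point on those geometries. So I have three questions. How high is the barrier? What does the reaction energy come to? How far do both numbers differ from level to level? The level is B3LYP-D3(BJ)/def2-SVP in the gas phase and the energies are given in electronic energy, unless something else is named; a barrier is counted from the separated molecules.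

I start with the level of the geometry. The calculation gives a barrier in electronic energy above the separated molecules at B3LYP-D3(BJ)/def2-SVP in the gas phase that comes to 18.9 kcal/mol. For the whole step it finds a reaction energy of -36.9 kcal/mol in electronic energy between the separate, relaxed molecules of the two sides at B3LYP-D3(BJ)/def2-SVP in the gas phase.

Now I take the levels in order of their names, and I begin with a change of basis set alone. On those geometries I get a barrier in electronic energy above the separated molecules at B3LYP-D3(BJ)/6-31G(d)//B3LYP-D3(BJ)/def2-SVP in the gas phase that comes to 17.5 kcal/mol. For the two sides, the computed value is a reaction energy of -37.5 kcal/mol in electronic energy between the separate, relaxed molecules of the two sides at B3LYP-D3(BJ)/6-31G(d)//B3LYP-D3(BJ)/def2-SVP in the gas phase. I note the shift: in electronic energy in the gas phase, the change from B3LYP-D3(BJ)/def2-SVP to B3LYP-D3(BJ)/6-31G(d)//B3LYP-D3(BJ)/def2-SVP lowers the barrier, counted from the separated molecules, by 1.4 kcal/mol.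

Next, functional and basis set both change. Here the calculation yields a barrier in electronic energy above the separated molecules at M06-2X/def2-TZVP//B3LYP-D3(BJ)/def2-SVP in the gas phase that comes to 23.3 kcal/mol. Between the two sides stands a reaction energy of -35.3 kcal/mol in electronic energy between the separate, relaxed molecules of the two sides at M06-2X/def2-TZVP//B3LYP-D3(BJ)/def2-SVP in the gas phase. I note this shift too: in electronic energy in the gas phase, the change from B3LYP-D3(BJ)/def2-SVP to M06-2X/def2-TZVP//B3LYP-D3(BJ)/def2-SVP raises the barrier, counted from the separated molecules, by 4.4 kcal/mol.

One more level remains. On the same geometries it comes out with a barrier in electronic energy above the separated molecules at ωB97M-V/def2-TZVP//B3LYP-D3(BJ)/def2-SVP in the gas phase that comes to 22.2 kcal/mol. The two sides are separated by a reaction energy of -36.8 kcal/mol in electronic energy between the separate, relaxed molecules of the two sides at ωB97M-V/def2-TZVP//B3LYP-D3(BJ)/def2-SVP in the gas phase. I finish with the last shift: in electronic energy in the gas phase, the change from B3LYP-D3(BJ)/def2-SVP to ωB97M-V/def2-TZVP//B3LYP-D3(BJ)/def2-SVP raises the barrier, counted from the separated molecules, by 3.3 kcal/mol.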